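`COC[C:7]1=[C:1](C)[CH2:4][N:2]=[N:9][CH2:5]1`

A methoxymethyl group sits on C7 and a methyl group on C1, and these two carbons are joined by the ring double bond. The methoxymethyl group reaches C7 through its own methylene carbon, which carries the ether oxygen. Next to the substituted carbons stand two ring methylene groups, C4 beside C1 and C5 beside C7, each with two hydrogens. C4 is bonded to N2 and C5 to N9, and N2 and N9 are joined by a double bond, so the two nitrogens lie between the methylene groups. The ring as drawn holds six atoms, and no formal charge appears anywhere in the structure.

The reaction as drawn is `COC[C:7]1=[C:1](C)[CH2:4][N:2]=[N:9][CH2:5]1>>COC[C:7]([C:1](C)=[CH2:4])=[CH2:5].[N:2]#[N:9]`. As drawn, from left to right, this step is a retro-Diels-Alder loss of dinitrogen from a 3,6-dihydropyridazine to a diene.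

Reading across the arrow, C4-N2 breaks and C5-N9 breaks. C4-C1 rises to a double bond, C7-C5 rises to a double bond, and C1-C7 drops to a single bond. N9-N2 goes from the double bond of the ring to the triple bond of dinitrogen. The carbons C4, C1, C7 and C5 end as an open chain with a double bond at each end. Neither the methyl group nor the methoxymethyl group appears among the bonds that change.

From these structures alone, what should one expect of the step? The forecaster pictured both carbon-nitrogen bonds breaking in a single event. The forecaster thought the ring nearly symmetric, with both breaking bonds allylic to the same double bond. The forecaster judged that the two substituents should differ little at the new diene ends, and it concluded that the two bonds should break together. The forecaster expected one transition state and no intermediate, and it concluded that the path should run in one stage. The forecaster reasoned that dinitrogen should be an exceptionally stable fragment to lose, and it inferred a strongly downhill step. The forecaster expected an early transition state from so large a driving force. The forecaster judged a ring of this size thermally fragile, and it expected a barrier to match.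

Two conventions apply from here on. The level is B3LYP-D3(BJ)/def2-SVP in the gas phase and the energies are given in electronic energy, unless something else is named; a barrier is counted from the minimum at the reactant end of the path. By bond order is meant the Wiberg bond order in the IAO basis, by charge the IAO charge.

Where on the path does the transition state lie? The transition state comes at 28% of the stretch of the path in which the bonds change. The two carbon-nitrogen bonds are what to look at there, and at 28% of the stretch of the path in which the bonds change the electronic energy at B3LYP-D3(BJ)/def2-SVP in the gas phase is 10.6 kcal/mol above the minimum at the reactant end of the path, with C4-N2 at 1.84 Å (bond order 0.58), C5-N9 at 1.82 Å (0.59). The climb to this point comes out as a barrier of 10.6 kcal/mol in electronic energy above the minimum at the reactant end of the path at B3LYP-D3(BJ)/def2-SVP in the gas phase. Beside it stands a barrier of 13.9 kcal/mol in electronic energy above the minimum at the reactant end of the path at ωB97M-V/def2-TZVP//B3LYP-D3(BJ)/def2-SVP in the gas phase. On the height of that climb, the blind forecast of 28.0 kcal/mol for the barrier in electronic energy above the minimum at the reactant end of the path at B3LYP-D3(BJ)/def2-SVP in the gas phase came out 17.4 kcal/mol too high. The blind forecast that the transition state would be early holds: judged by how far the bond changes have come, the transition state is early.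

Do the two carbon-nitrogen bonds part in sequence or as a pair? At the transition state, C4-N2 and C5-N9 are about equally far along. A second measure is where each bond stands in its own change. C4-N2 reaches half of its change at 35% of the stretch of the path in which the bonds change, and C5-N9 reaches half of its change at 35% of that stretch. For the sequence, the blind forecast that the two bonds would change together along the path holds: along the path C4-N2 and C5-N9 change together. Regarding the profile, the forecast that the path would run in one stage holds: the path runs in one stage.

Beyond the transition state, how much is left of the two carbon-nitrogen bonds? At 98% of the stretch of the path in which the bonds change the electronic energy at B3LYP-D3(BJ)/def2-SVP in the gas phase is 21.1 kcal/mol below the minimum at the reactant end of the path, with C4-N2 at 2.52 Å (bond order 0.05), C5-N9 at 2.52 Å (0.05). The point at 98% of that stretch is not the path's end: its energy stands 10.3 kcal/mol above the minimum at the product end of the path. The step as a whole shows a reaction energy in electronic energy between the minima at the two ends of the path at B3LYP-D3(BJ)/def2-SVP in the gas phase that comes to -31.4 kcal/mol. This step's reaction energy is better taken from ωB97M-V/def2-TZVP, which on the same geometries gives -36.8 kcal/mol.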